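We start with the left side of `C[CH2:4][OH:6].c1ccc(/[CH:5]=[N:7]/c2ncco2)cc1>>C[CH:4]=[O:6].c1ccc([CH2:5][NH:7]c2ncco2)cc1` and take the groups in turn. C4 carries a methyl group, H4 and O6, and O6 carries H6. In the other molecule, C5 carries a phenyl ring and is double-bonded to N7, while N7 carries a five-membered ring holding one further nitrogen and one oxygen. Now we compare the two sides of the board. H4 moves from C4 to C5, and H6 moves from O6 to N7. So the H4-C5 and H6-N7 bonds form, while the H4-C4 and O6-H6 bonds break. C5-N7 drops to a single bond, and C4-O6 rises to a double bond. The step drawn here, read from left to right, is an uncatalysed transfer of two hydrogens from an alcohol to an imine.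

How high is the saddle point of this step? And when we speak of its barrier, which number do we mean? Let us settle the convention before we quote anything: unless the sentence names something else, read every energy as electronic energy at ωB97M-V/def2-TZVP on geometries from B3LYP-D3(BJ)/def2-SVP in the gas phase and every barrier as measured from the separated molecules. On that footing, the calculation finds a 28.0 kcal/mol barrier at ωB97M-V/def2-TZVP//B3LYP-D3(BJ)/def2-SVP in the gas phase, in electronic energy, above the separated molecules.

What becomes of that number as we walk through the kinds of energy? Zero-point energy is the vibrational energy that a molecule retains even in its lowest vibrational state. Adding this term brings us to a 24.6 kcal/mol barrier at ωB97M-V/def2-TZVP//B3LYP-D3(BJ)/def2-SVP in the gas phase, in electronic energy with zero-point energy, above the separated molecules. Next on the board comes a 24.0 kcal/mol barrier at ωB97M-V/def2-TZVP//B3LYP-D3(BJ)/def2-SVP in the gas phase, in enthalpy, above the separated molecules. Free energy enters with a 36.9 kcal/mol barrier at ωB97M-V/def2-TZVP//B3LYP-D3(BJ)/def2-SVP in the gas phase, in free energy (harmonic, 1 atm), above the separated molecules. Giving the low modes their own treatment, we write down a 37.7 kcal/mol barrier at ωB97M-V/def2-TZVP//B3LYP-D3(BJ)/def2-SVP in the gas phase, in free energy (low modes after Grimme, 1 atm), above the separated molecules. The change of standard state brings a 35.0 kcal/mol barrier at ωB97M-V/def2-TZVP//B3LYP-D3(BJ)/def2-SVP in the gas phase, in free energy (harmonic, 1 M), above the separated molecules. Its counterpart with the treated low modes is a 35.8 kcal/mol barrier at ωB97M-V/def2-TZVP//B3LYP-D3(BJ)/def2-SVP in the gas phase, in free energy (low modes after Grimme, 1 M), above the separated molecules.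

What if we keep the structures and change the level? Side by side, the barrier in electronic energy above the separated molecules in the gas phase, always with the saddle point and the minima on both sides as optimised at B3LYP-D3(BJ)/def2-SVP, comes to 20.2 kcal/mol at B3LYP-D3(BJ)/def2-SVP, 26.8 kcal/mol at M06-2X/6-31G(d), 28.5 kcal/mol at M06-2X/def2-TZVP, 26.2 kcal/mol at ωB97X-D/6-311+G(d,p) and 28.0 kcal/mol at ωB97M-V/def2-TZVP. Now we take each level against the one that produced the geometries. Here, in electronic energy in the gas phase, the change from B3LYP-D3(BJ)/def2-SVP to M06-2X/6-31G(d)//B3LYP-D3(BJ)/def2-SVP raises the barrier, counted from the separated molecules, by 6.6 kcal/mol. Next on our list, in electronic energy in the gas phase, the change from B3LYP-D3(BJ)/def2-SVP to M06-2X/def2-TZVP//B3LYP-D3(BJ)/def2-SVP raises the barrier, counted from the separated molecules, by 8.3 kcal/mol. And for the remaining entry, in electronic energy in the gas phase, the change from B3LYP-D3(BJ)/def2-SVP to ωB97X-D/6-311+G(d,p)//B3LYP-D3(BJ)/def2-SVP raises the barrier, counted from the separated molecules, by 6.0 kcal/mol.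

Where does the step lead us?

The step shows a -9.8 kcal/mol reaction energy at B3LYP-D3(BJ)/def2-SVP in the gas phase, in electronic energy, between the minima at the two ends of the path. The step has a -10.5 kcal/mol reaction energy at ωB97M-V/def2-TZVP//B3LYP-D3(BJ)/def2-SVP in the gas phase, in electronic energy, between the minima at the two ends of the path.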